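In `C[NH:4][C:5](O)(O)[C:2](O)=[CH2:1]>>C[NH:4][CH2:1][C:2](O)=[C:5](O)O`, the bond to be made is N4-C1 and the bond to be broken is C5-N4. A class means here the same pattern of bonds that form, break or change their order, between the same elements; its members are steps of two public data sets, computed anew.

The reactant is a neutral open chain of three carbons, C1, C2 and C5, with a nitrogen substituent at one end, and no ring stands in its drawing. C1 is a terminal methylene carbon, bearing two hydrogens and joined by a double bond to C2. C2 carries one hydroxyl group and is joined by a single bond to C5. C5 has four single bonds: to C2, to two hydroxyl groups and to N4. N4 bears one methyl group and one hydrogen, and its third bond is the one to C5.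

The unit that changes its place is the methylamino group, which keeps its methyl group and its hydrogen. The three hydroxyl groups stay on the carbons that bear them in the reactant, and no carbon-oxygen bond is touched. No hydrogen passes from one atom to another. In the same step, C2-C1 drops to a single bond and C5-C2 rises to a double bond. At the saddle point, the reacting atoms N4, C1, C2 and C5 form a ring of four atoms.

The product is new in the bond N4-C1 and in the double bond C5-C2: C1 is now a methylene carbon between N4 and C2, and C5 bears two hydroxyl groups and no nitrogen.

On geometries from B3LYP-D3(BJ)/def2-SVP throughout: electronic energies in the gas phase, with barriers from the minimum at the reactant end of the path. From B3LYP/def2-SVP to B3LYP-D3(BJ)/def2-SVP this step's barrier goes from 77.7 kcal/mol to 77.3 kcal/mol: by -0.4 kcal/mol. Its class, 181 steps computed alike, has a median of -0.4 kcal/mol for that change, with eight of ten from -1.1 kcal/mol to +0.1 kcal/mol: this step lies inside that span. The class's median move, -0.4 kcal/mol, is small: what counts on a next step of this class computed alike is the allowance: the barrier at B3LYP/def2-SVP with the median added came within 0.7 kcal/mol of the barrier at B3LYP-D3(BJ)/def2-SVP in eight of ten or more of these steps. On this step itself 77.7 kcal/mol with the median added gives 77.3 kcal/mol, 0.0 kcal/mol from the 77.3 kcal/mol at B3LYP-D3(BJ)/def2-SVP: within that allowance; taken as it is, the barrier at B3LYP/def2-SVP misses that at B3LYP-D3(BJ)/def2-SVP by 0.4 kcal/mol; this step is itself among the 181 steps counted.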